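`c1(cc(-c2ccccc2)ccc1)Oc1c(C)c[c:5]([cH:7]c1C)[NH:4][C:3]([C:6](=[O:1])O)=[O:2]`

The part that moves is the bond C3-N4, between the carbonyl carbon C3, which also holds the carboxyl carbon C6, and the nitrogen N4, which carries H4 and the aromatic ring at C5. `c1(cc(-c2ccccc2)ccc1)Oc1c(C)c[c:5]([cH:7]c1C)[NH:4][C:3]([C:6](=[O:1])O)=[O:2]`

The step is a turn about the bond from carbon to nitrogen of an N-aryl amide. The side of O2 is held by H4 in the first minimum and by C5 in the second minimum. The source of the energies and coordinates is OrbMol v2, which is a neural network potential.

A forecaster saw the kind of step, the drawing and a short note on the start, and no number. The forecaster reasoned that the lone pair on N4 fed the carbonyl holding O2, and that turning C3-N4 had to break that overlap. The aryl ring on N4 was taken to compete for the lone pair, while the neighbouring carboxyl carbon C6 left C3 electron-poor and renewed the demand on it, and the two influences were judged to roughly cancel. The start was read as the less favourable form, with the ring pressed against the carboxyl group, whereas in the end form the ring could lie flat and H4 could reach the neighbouring oxygen, which placed the end clearly lower. Counting from this higher start, the forecaster took the barrier to be smaller than the ordinary one from the stable form. At the transition state the nitrogen was pictured as pyramidalising and losing its overlap with C3, which stretched the axis towards a single bond.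

Gas-phase electronic energy is meant, counted from the first minimum. The path passes through a saddle point 18.2 kcal/mol above the start. A single starting conformer underlies the barrier. For the barrier the forecast stood at 13.0 kcal/mol, 5.2 kcal/mol too low. Counted from the start, the final form is 4.7 kcal/mol lower, which leaves a barrier of 22.9 kcal/mol for the way back. For the end minus the start the forecast came to -5.0 kcal/mol, 0.3 kcal/mol too low.

C3-N4 is 1.43 Å at the transition state, against 1.36 Å in the first minimum and 1.35 Å in the second minimum. The forecast of 1.43 Å for the axis at the saddle point met the computed value. At the transition state the sum of the three bond angles at N4 comes to about 335°; it is 359° in the first minimum and 360° in the second minimum. At the transition state the torsion angle O2-C3-N4-H4 comes to 66°; it is about 5° in the first minimum and about 180° in the second minimum. The torsion angle O2-C3-N4-C5 passes from about 175° in the first minimum to -60° at the saddle and to about 0° in the second minimum. At the transition state H4 and C5 straddle the carbonyl plane and lean toward O2. The group joined through C5-N4 turns as well: the twist about C5-N4 (zero when flat) goes from about 65° in the first minimum to about 45° in the transition state and to about 0° in the second minimum. C3-C6 turns as well on the way: the twist about C3-C6 (zero when flat) goes from about 70° in the first minimum to about 80° in the transition state and to about 0° in the second minimum. In the first minimum H4···O1 is 4.2 Å, at the saddle point 4.0 Å, in the second minimum 2.2 Å. OrbMol v2 stands in for ωB97M-V in def2-TZVPD. In the first minimum C3-C6 is 1.54 Å, at the transition state 1.52 Å, in the second minimum 1.54 Å. Only one of the two paths over the top was calculated.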